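Could you take me through this sultine step from its structures, atom by atom?

Gladly, and we start with what sits at the reacting atoms in `C[Si](C)(C)C[C@@H:3]1[CH:9]=[CH:5][CH2:1][S@@:7](=O)[O:2]1>>C[Si](C)(C)C/[CH:3]=[CH:9]\[CH:5]=[CH2:1].O=[S:7]=[O:2]`. C3 carries one hydrogen and a trimethylsilylmethyl group, and it is bonded to the ring oxygen O2 and to the alkene carbon C9. C1 is a methylene carbon, bonded to S7 and to the alkene carbon C5. S7 bears a second oxygen, doubly bonded and outside the ring, besides O2.

As drawn, from left to right, this step is a retro-hetero-Diels-Alder loss of sulfur dioxide from a sultine to a diene.

The left side is one molecule, a six-membered ring with stereocentres at C3 and S7. The right side has two molecules. One is an open chain of four carbons, in the order C1, C5, C9, C3, with a methylene end at C1 and the trimethylsilylmethyl group on C3. Its C3-C9 double bond is drawn cis, with the trimethylsilylmethyl group and C5 on one side. The other molecule is sulfur dioxide, made up of S7, O2 and the second oxygen. Two bonds break: C1-S7 and C3-O2. C1-C5, C9-C3 and O2-S7 each rise to a double bond, and C5-C9 drops to a single bond.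

Reaction energies are differences between the separate, relaxed molecules of the two sides; all energies are electronic energies in the gas phase; both levels are run on one set of geometries, from B3LYP-D3(BJ)/def2-SVP. From B3LYP-D3(BJ)/def2-SVP to ωB97M-V/def2-TZVP this step's reaction energy goes from 15.6 kcal/mol to 10.2 kcal/mol; the shift is -5.4 kcal/mol. Within the class, over 326 counted steps, shifts run from -6.9 kcal/mol to -4.1 kcal/mol in eight cases of ten, with a median of -5.8 kcal/mol; among those counted, this step lies inside that span. Given a further step of the class, the estimate of the reaction energy at ωB97M-V/def2-TZVP is the value at B3LYP-D3(BJ)/def2-SVP less 5.8 kcal/mol, allowing 1.7 kcal/mol, as far as that span reaches from the median; the margin tells how well the one level can stand in for the other in this class, not how accurate either is. Worked on this step, 15.6 kcal/mol less 5.8 kcal/mol makes 9.8 kcal/mol, where ωB97M-V/def2-TZVP gives 10.2 kcal/mol, a gap of 0.4 kcal/mol, inside the margin.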